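`CC(=O)[N-:2][N+:1](C)=[CH2:6].Brc1ccc([C:7]#[CH:4])cc1`

Note to self: the two reactions differ at one place, the group on C7 of the alkyne. In one member that group is 4-bromophenyl, `C#Cc1ccc(Br)cc1`; in the other it is cyanomethyl, `C#CCC#N`. The other partner is the same in both, `[CH2:6]=[N+:1](C)[N-:2]C(C)=O`: an acetyl group on N2, a methyl group on N1, a methylene end C6 double-bonded to N1, with a formal plus on N1 and a formal minus on N2.

Write out the 4-bromophenyl case in full: `CC(=O)[N-:2][N+:1](C)=[CH2:6].Brc1ccc([C:7]#[CH:4])cc1>>CC(=O)[N:2]1[N:1](C)[CH2:6][C:7](c2ccc(Br)cc2)=[CH:4]1`. The cyanomethyl case is the same drawing with the new group on C7. Read off the atoms, two bonds form, C6-C7 and N2-C4, and N1 stays between C6 and N2. C6-N1 drops to a single bond, and C7-C4 goes from triple as drawn to double as drawn. The product is the ring `CC(=O)N1C=C(c2ccc(Br)cc2)CN1C`.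

Now where the change sits. The varied group is attached directly to C7, an atom that gains a bond. In the 4-bromophenyl member a ring carbon is joined to C7, with the bromine at the opposite end of that ring. In the cyanomethyl member a methylene carbon is joined to C7, and the cyano group hangs from that methylene. C4, the other alkyne carbon, carries a hydrogen in both members and takes the second new bond.

Open questions: what does this swap do to the barrier? And what happens at each of the two new bonds at the transition state?

For every energy below, the level is ωB97M-V/def2-TZVP//B3LYP-D3(BJ)/def2-SVP in the gas phase, the energies are given in electronic energy and a barrier is counted from the separated molecules, unless something else is named. On the barrier itself, from the cyanomethyl member to the 4-bromophenyl member the barrier in electronic energy above the separated molecules at ωB97M-V/def2-TZVP//B3LYP-D3(BJ)/def2-SVP in the gas phase goes up by 1.7 kcal/mol, from 11.3 kcal/mol to 13.0 kcal/mol. Next to that, the barrier in electronic energy above the separated molecules at B3LYP-D3(BJ)/def2-SVP in the gas phase for the cyanomethyl member, 6.1 kcal/mol, is lower than that for the 4-bromophenyl member, 8.0 kcal/mol.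

On to the transition states, one bond at a time. Here by bond order is meant the Wiberg bond order in the IAO basis, at B3LYP-D3(BJ)/def2-SVP. The group stands on C7. The bond to ask about now is C6-C7. C6-C7 at the transition state of the cyanomethyl member, 2.32 Å, is shorter than that bond at the transition state of the 4-bromophenyl member, 2.36 Å. Then over to the other alkyne carbon and its new bond. N2-C4 at the transition state of the cyanomethyl member, 2.23 Å, is longer than that bond at the transition state of the 4-bromophenyl member, 2.15 Å.

How do the two bonds compare inside each member? C6-C7 and N2-C4 are about equally far along at the transition state of the cyanomethyl member, and N2-C4 and C6-C7 are about equally far along at the transition state of the 4-bromophenyl member. Across the pair, the two members are about the same in the share of its change in bond order that C6-C7 has made and the share of its change in bond order that N2-C4 has made, all at the transition state. As for the place on the path, the transition state is early in both members.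

Then the end of the step, with the ring closed: the reaction energy in electronic energy between the separate, relaxed molecules of the two sides at ωB97M-V/def2-TZVP//B3LYP-D3(BJ)/def2-SVP in the gas phase for the cyanomethyl member, -66.3 kcal/mol, is lower than that for the 4-bromophenyl member, -64.0 kcal/mol.

Does the N2-C4 distance at the transition state go along with the barrier here?

In this pair the lower barrier in electronic energy above the separated molecules at ωB97M-V/def2-TZVP//B3LYP-D3(BJ)/def2-SVP in the gas phase goes with the longer N2-C4 distance at the transition state.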